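Notes for later me, reading the drawing before anything else: `CC[C@@:3]1([Cl:8])[N:4]=[N:9]1>>CC[C:3][Cl:8].[N:4]#[N:9]`. In `CC[C:3]1([Cl:8])[N:4]=[N:9]1`, C3 carries a chlorine, Cl8, and an ethyl group, and it closes a three-membered ring with N4 and N9. The ethyl group is joined to C3 through its unlabelled methylene carbon, and N4 and N9 bear no substituent. The step drawn here, read from left to right, is a loss of dinitrogen from a diazirine to a carbene. The left side is one neutral molecule, and the right side is two neutral molecules. One of them is the carbene `CC[C:3][Cl:8]`, with C3 as the carbene carbon and no formal charge. The other is dinitrogen, `[N:4]#[N:9]`, made up of N4 and N9. C3-N4 and C3-N9 break, and with them the ring is gone. N4-N9 rises from the double bond of the ring to a triple bond. No pair of atoms that stood apart on the left is bonded on the right. In this class one molecule becomes two; the two reaction energies told here are taken between the separate, relaxed molecules of the two sides, as the product side's energy less the reactant side's; everything here is at B3LYP-D3(BJ)/def2-SVP in the gas phase, the geometries and harmonic frequencies too. In electronic energy the reaction energy is 14.6 kcal/mol, with zero-point energy 10.2 kcal/mol: this step's correction comes to -4.4 kcal/mol. The correction is a change in zero-point energy, the energy that every vibration keeps even at absolute zero: one molecule ends as two, so some vibrations have turned into free motion, and the product side holds less zero-point energy. Whatever the class, over 8,144 computed steps in which one molecule becomes two, the largest with 24 non-hydrogen atoms, the median correction is -3.8 kcal/mol, four in five from -5.0 kcal/mol to -2.4 kcal/mol; for a step whose class is not counted, that gives: electronic reaction energy less 3.8 kcal/mol, margin 1.4 kcal/mol. For the 107 steps counted in this class alone the correction has a median of -4.1 kcal/mol and spans -4.4 kcal/mol to -3.2 kcal/mol in four cases of five; the step told here stands at the lower end of that range. With the class known, take 4.1 kcal/mol off a further step's electronic reaction energy to get the one with zero-point energy, with a margin of 0.9 kcal/mol, as far as that range reaches from the median; both margins are on the correction between the two kinds of energy, neither on the level's own error. Worked on this step, the rule by the count of molecules gives 10.8 kcal/mol; computed: 10.2 kcal/mol; 0.6 kcal/mol apart, inside the count's margin of 1.4 kcal/mol. By the class's rule the estimate is 14.6 kcal/mol less 4.1 kcal/mol, or 10.5 kcal/mol: a gap of 0.3 kcal/mol to the computed 10.2 kcal/mol, inside that rule's margin of 0.9 kcal/mol; here the class's rule comes nearer. This step's electronic reaction energy is better taken from ωB97M-V/def2-TZVP, which on the same geometries gives +8.7 kcal/mol.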